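`Clc1ccc(/[C:6]([CH3:2])=[CH:5]/[CH:8]=[O:4])cc1`

Two bonds have to change in this step: H2-O4 forms and H2-C2 breaks, in the reaction `Clc1ccc(/[C:6]([CH3:2])=[CH:5]/[CH:8]=[O:4])cc1>>Clc1ccc([C:6](=[CH2:2])/[CH:5]=[CH:8]\[OH:4])cc1`.

As drawn, from left to right, this step is a [1,5] sigmatropic shift of hydrogen from a methyl group, cis to the carbonyl group, to the oxygen of an enone or enal, giving a dienol.

C2 is the methyl carbon on C6, and C6 is double-bonded to C5. C5 carries C8, the aldehyde carbon, which is double-bonded to O4. The chlorophenyl ring stays on C6 from one side of the arrow to the other. In the product, C2-C6 rises to a double bond and C5-C8 rises to a double bond, while C6-C5 drops to a single bond and C8-O4 drops to a single bond.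

How high is the climb from this reactant to the saddle point? What becomes of that figure when the kind of energy changes? And what becomes of it when the level changes on the same geometries?

A convention comes first: read every energy as electronic energy at ωB97M-V/def2-TZVP on geometries from B3LYP-D3(BJ)/def2-SVP in the gas phase unless the sentence names something else, and every barrier as measured from the reactant at its lowest located minimum. This step faces a barrier in electronic energy above the reactant at its lowest located minimum at ωB97M-V/def2-TZVP//B3LYP-D3(BJ)/def2-SVP in the gas phase that comes to 28.1 kcal/mol.

What does zero-point energy make of that figure? The step then shows a barrier in electronic energy with zero-point energy above the reactant at its lowest located minimum at ωB97M-V/def2-TZVP//B3LYP-D3(BJ)/def2-SVP in the gas phase that comes to 25.5 kcal/mol.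

And where does enthalpy place the saddle point? The step carries a barrier in enthalpy above the reactant at its lowest located minimum at ωB97M-V/def2-TZVP//B3LYP-D3(BJ)/def2-SVP in the gas phase that comes to 24.7 kcal/mol.

What of free energy, with every vibration treated as harmonic? The step comes with a barrier in free energy (harmonic, 1 atm) above the reactant at its lowest located minimum at ωB97M-V/def2-TZVP//B3LYP-D3(BJ)/def2-SVP in the gas phase that comes to 26.5 kcal/mol.

How do soft vibrations enter? The treatment of low modes after Grimme gives each vibration an entropy between that of a harmonic oscillator and that of a free rotor, closer to the rotor the softer the vibration, while zero-point energy and enthalpy stay harmonic. With that treatment the step shows a barrier in free energy (low modes after Grimme, 1 atm) above the reactant at its lowest located minimum at ωB97M-V/def2-TZVP//B3LYP-D3(BJ)/def2-SVP in the gas phase that comes to 26.3 kcal/mol.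

Does the standard state move either figure? The harmonic treatment now gives a barrier in free energy (harmonic, 1 M) above the reactant at its lowest located minimum at ωB97M-V/def2-TZVP//B3LYP-D3(BJ)/def2-SVP in the gas phase that comes to 26.5 kcal/mol. The treatment of low modes gives a barrier in free energy (low modes after Grimme, 1 M) above the reactant at its lowest located minimum at ωB97M-V/def2-TZVP//B3LYP-D3(BJ)/def2-SVP in the gas phase that comes to 26.3 kcal/mol.

Now the geometries stay fixed and the level changes. One set of structures, the saddle point and the minima on both sides as optimised at B3LYP-D3(BJ)/def2-SVP, gives a barrier in electronic energy above the reactant at its lowest located minimum in the gas phase of 26.2 kcal/mol at B3LYP-D3(BJ)/def2-SVP, 29.6 kcal/mol at B3LYP-D3(BJ)/6-31G(d), 27.8 kcal/mol at M06-2X/6-311+G(d,p), 27.9 kcal/mol at ωB97X-D/def2-SVP and 28.1 kcal/mol at ωB97M-V/def2-TZVP.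

How does each level stand against the level of the geometries themselves? For the first comparison, from B3LYP-D3(BJ)/def2-SVP to B3LYP-D3(BJ)/6-31G(d)//B3LYP-D3(BJ)/def2-SVP the barrier, counted from the reactant at its lowest located minimum, rises by 3.4 kcal/mol; both barriers are in electronic energy in the gas phase. For the second, from B3LYP-D3(BJ)/def2-SVP to M06-2X/6-311+G(d,p)//B3LYP-D3(BJ)/def2-SVP the barrier, counted from the reactant at its lowest located minimum, rises by 1.6 kcal/mol; both barriers are in electronic energy in the gas phase. For the third, from B3LYP-D3(BJ)/def2-SVP to ωB97X-D/def2-SVP//B3LYP-D3(BJ)/def2-SVP the barrier, counted from the reactant at its lowest located minimum, rises by 1.7 kcal/mol; both barriers are in electronic energy in the gas phase.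

Where does the step lead? The path ends with a 10.1 kcal/mol reaction energy in electronic energy between the minima at the two ends of the path at B3LYP-D3(BJ)/def2-SVP in the gas phase. The dienol stands at a 7.6 kcal/mol reaction energy in electronic energy between the minima at the two ends of the path at ωB97M-V/def2-TZVP//B3LYP-D3(BJ)/def2-SVP in the gas phase.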